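Start at the reactant end of the path, with the ring still shut, and read the drawing like any substrate on a reaction scheme. The reaction as drawn is `COC[C@@H:5]1[C:7](=O)[C:9](OC)=[C:4]1OC>>COC/[CH:5]=[C:4](/OC)[C:9](OC)=[C:7]=O`.

The reactant is a four-membered carbon ring with one carbonyl group in it. C7 carries the carbonyl oxygen. C9 and C4 are the two ring carbons joined by the double bond, and each of them carries a methoxy group. C5 is the one saturated carbon of the ring: it holds a hydrogen and a methoxymethyl group, and it is the stereocentre of the reactant. C5 is bonded to C7 on one side and to C4 on the other.

Now read the right-hand side. The ring is gone. A chain runs from the methoxymethyl group through C5, C4 and C9 to C7, and C7 ends in the oxygen. Both methoxy groups stay on the carbons that held them.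

The step drawn here, read from left to right, is an electrocyclic ring opening of a cyclobutenone to a vinylketene.

Setting the two sides against each other gives four bonds to watch. C7-C5 breaks. C7-C9 rises to a double bond, C4-C5 rises to a double bond, and C9-C4 drops to a single bond.

That leaves plain questions for anyone who wants to use this ring. Is there a stop on the way, or one climb? How high is the climb? Where on the path does the transition state lie? And how does the open chain stand against the ring?

Energies are given in electronic energy at B3LYP-D3(BJ)/def2-SVP in the gas phase, unless something else is named, and a barrier is counted from the minimum at the reactant end of the path. By bond order is meant the Wiberg bond order in the IAO basis.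

The bond to keep an eye on is the ring bond C7-C5, the one that has to open. In the calculation, at 4% of the stretch of the path in which the bonds change the electronic energy at B3LYP-D3(BJ)/def2-SVP in the gas phase is 11.8 kcal/mol above the minimum at the reactant end of the path, with C7-C5 at 1.63 Å (bond order 0.84).

Next, look along the path for the place where this bond is halfway between what it was and what it becomes. C7-C5 is half changed at 43% of the stretch of the path in which the bonds change.

Does the path stop anywhere on the way? The path has a single stage.

How high is the climb? It comes out as a 27.3 kcal/mol barrier in electronic energy above the minimum at the reactant end of the path at B3LYP-D3(BJ)/def2-SVP in the gas phase, and the second figure for it is a 30.1 kcal/mol barrier in electronic energy above the minimum at the reactant end of the path at ωB97M-V/def2-TZVP//B3LYP-D3(BJ)/def2-SVP in the gas phase.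

Where does the transition state lie? The transition state comes at 57% of the stretch of the path in which the bonds change, and judged by how far the bond changes have come, the transition state is late.

At the transition state the bond to look at is C7-C5 again. On the computed path, at 57% of the stretch of the path in which the bonds change the electronic energy at B3LYP-D3(BJ)/def2-SVP in the gas phase is 27.3 kcal/mol above the minimum at the reactant end of the path, with C7-C5 at 2.28 Å (bond order 0.31).

The point at 57% of that stretch is not the path's end: its energy stands 8.5 kcal/mol above the minimum at the product end of the path. The step has a reaction energy of 18.8 kcal/mol in electronic energy between the minima at the two ends of the path at B3LYP-D3(BJ)/def2-SVP in the gas phase.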